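Student: When somebody quotes the barrier of this rearrangement, which number is meant?

Tutor: Look at the molecule before any number. In `CC(=O)O/[CH:1]=[CH:7]/[O:9][CH2:2][CH:4]=[CH2:5]` the carbon C1 bears an acetoxy group and is doubly bonded to C7. C7 carries the ether oxygen O9, and O9 is tied to the methylene carbon C2 of an unsubstituted allyl group that runs on through C4 to C5. In the product `CC(=O)O[C@H:1]([CH2:5][CH:4]=[CH2:2])[CH:7]=[O:9]` the bond C1-C5 forms and O9-C2 breaks. C7-O9 rises to a double bond and C2-C4 rises to a double bond. C1-C7 drops to a single bond and C4-C5 drops to a single bond. At the saddle point the reacting atoms make a ring of six atoms, in the boat shape.

From the structures alone, the forecaster reasoned that the acetoxy oxygen on C1 would ease the shift somewhat compared with the unsubstituted parent ether. It expected the boat shape to cost extra over a chair, which should put the barrier back up. For the reaction energy the forecaster argued that gaining a carbonyl group should pay well, and it thought that the lost conjugation of the enol ester would take a small part back.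

Now a convention is needed: unless something else is named, an energy here is an electronic energy at ωB97M-V/def2-TZVP on geometries from B3LYP-D3(BJ)/def2-SVP in the gas phase, and a barrier is counted from the reactant at its lowest located minimum. On that footing the saddle point stands as a 34.2 kcal/mol barrier in electronic energy above the reactant at its lowest located minimum at ωB97M-V/def2-TZVP//B3LYP-D3(BJ)/def2-SVP in the gas phase. The blind forecast of 30.0 kcal/mol for the barrier in electronic energy above the reactant at its lowest located minimum at ωB97M-V/def2-TZVP//B3LYP-D3(BJ)/def2-SVP in the gas phase came out 4.2 kcal/mol too low. Regarding the two sides of the equation, the blind forecast of -18.0 kcal/mol for the reaction energy in electronic energy between the separate, relaxed molecules of the two sides at ωB97M-V/def2-TZVP//B3LYP-D3(BJ)/def2-SVP in the gas phase came out 3.7 kcal/mol too high.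

That was the bare electronic energy. With the vibrations counted at their ground level, going from electronic energy to electronic energy with zero-point energy at B3LYP-D3(BJ)/def2-SVP in the gas phase lowers the barrier, counted from the reactant at its lowest located minimum, by 1.8 kcal/mol. One kind further on, going from electronic energy to enthalpy at B3LYP-D3(BJ)/def2-SVP in the gas phase lowers the barrier, counted from the reactant at its lowest located minimum, by 2.1 kcal/mol. The free energy of activation is the free energy of the saddle point counted from that of the starting minimum. Here the calculation arrives at a 33.3 kcal/mol barrier in free energy (harmonic, 1 atm) above the reactant at its lowest located minimum at ωB97M-V/def2-TZVP//B3LYP-D3(BJ)/def2-SVP in the gas phase. With the softest vibrations handled differently, going from electronic energy to free energy (low modes after Grimme, 1 atm) at B3LYP-D3(BJ)/def2-SVP in the gas phase lowers the barrier, counted from the reactant at its lowest located minimum, by 1.2 kcal/mol. The standard state is the next setting, and the molecule shows a 33.3 kcal/mol barrier in free energy (harmonic, 1 M) above the reactant at its lowest located minimum at ωB97M-V/def2-TZVP//B3LYP-D3(BJ)/def2-SVP in the gas phase. The remaining question is from where one counts, and following the path back from the saddle point leads to a 34.2 kcal/mol barrier in electronic energy above the minimum at the reactant end of the path at ωB97M-V/def2-TZVP//B3LYP-D3(BJ)/def2-SVP in the gas phase.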